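Before any number is trusted, what do the drawn structures themselves say? In the reactant `C[C:9](=[O:2])[C:4](C)(O)[O:7]N`, C9 is a ketone carbon: it carries a methyl group, the double bond to O2 and a single bond to C4. Its neighbour C4 carries a methyl group, a hydroxyl group and O7, and O7 in turn bears an amino group. In the product `C[C:9]1([O:7]N)[O:2][C:4]1(C)O`, the aminooxy group stands on C9, and O2 bridges C9 and C4, so a ring of three atoms has closed.

Which bonds have to change for that? C4-O7 breaks and C9-O7 forms, which moves the aminooxy group from one carbon to the next. C4-O2 forms, and C9-O2 drops to a single bond. At the saddle point the reacting atoms C9, O2, C4 and O7 form a ring of four atoms.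

What has to be fixed before an energy can be quoted? The convention comes ahead of everything: the level is B3LYP-D3(BJ)/def2-SVP in the gas phase and the energies are given in electronic energy, unless something else is named; a barrier is counted from the minimum at the reactant end of the path. The saddle point and the minima on both sides were optimised at that level; the other levels are single points on those geometries.

How much does the barrier move when the dispersion term is taken away, and how much when the level is exchanged altogether? On the dispersion question, at B3LYP-D3(BJ)/def2-SVP, in electronic energy, the D3(BJ) dispersion term moves the barrier, counted from the minimum at the reactant end of the path, by 0.2 kcal/mol, which counts as about the same. As for the exchange of level, in electronic energy in the gas phase, the change from B3LYP-D3(BJ)/def2-SVP to ωB97M-V/def2-TZVP//B3LYP-D3(BJ)/def2-SVP raises the barrier, counted from the minimum at the reactant end of the path, by 2.1 kcal/mol.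

How high, then, is the climb itself at each of the three levels? For this migration the answer of the calculations is that on the geometries optimised at B3LYP-D3(BJ)/def2-SVP, the saddle point's and those of the minima on both sides, the barrier in electronic energy above the minimum at the reactant end of the path in the gas phase comes to 57.1 kcal/mol at B3LYP-D3(BJ)/def2-SVP, 56.9 kcal/mol at B3LYP/def2-SVP and 59.3 kcal/mol at ωB97M-V/def2-TZVP.

And where does the product lie relative to the reactant? The geometry's own level yields a 20.3 kcal/mol reaction energy in electronic energy between the minima at the two ends of the path at B3LYP-D3(BJ)/def2-SVP in the gas phase. Next comes a 19.4 kcal/mol reaction energy in electronic energy between the minima at the two ends of the path at B3LYP/def2-SVP//B3LYP-D3(BJ)/def2-SVP in the gas phase. The third value computed for this step is an 18.8 kcal/mol reaction energy in electronic energy between the minima at the two ends of the path at ωB97M-V/def2-TZVP//B3LYP-D3(BJ)/def2-SVP in the gas phase.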